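Where between the two ends of the path does the saddle point of this step stand?

The step as drawn: `C1CC1[N+:8](=[CH2:2])[O-:5].C1CC[C:6](=[S:9])C1>>C1CC[C:6]2(C1)[O:5][N:8](C1CC1)[CH2:2][S:9]2`. As drawn, from left to right, this step is a 1,3-dipolar cycloaddition of a nitrone to a thiocarbonyl group. Partner A is `[CH2:2]=[N+:8]([O-:5])C1CC1`, which bears C2, O5 and N8, and partner B is `[S:9]=[C:6]1CCCC1`, which bears C6 and S9.

First, reading partner A. N8 carries the cyclopropyl ring, a double bond to the methylene carbon C2 and a single bond to O5. N8 has the formal plus charge and O5 the formal minus charge. The cyclopropyl ring stands on N8, between the two reacting ends C2 and O5, and on neither of them. Partner B is a ring of five carbons, and one of them, C6, has a double bond to S9. C6 bears two ring methylene groups and no other substituent.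

Now the bonds. Two bonds form: C2-S9 and O5-C6. C2-N8 drops to a single bond, and S9-C6 drops to a single bond. The product has a new ring of five atoms, C6, O5, N8, C2 and S9, and C6 is shared with the old carbon ring.

Geometry comes next. The saddle point has C2-S9 at 2.47 Å and O5-C6 at 2.01 Å at the transition state, and its vibrations include a single imaginary frequency of 249i cm-1. The product end of the path has C2-S9 at 1.87 Å at the product end of the path and O5-C6 at 1.46 Å.

Definitions for my later self: charges are IAO charges and bond orders are Wiberg bond orders in the IAO basis, at B3LYP-D3(BJ)/def2-SVP. Which of the two new bonds has come further? The bond order of C2-S9 at the transition state, 0.37, and that of O5-C6, 0.41, are about the same, and at the transition state, O5-C6 and C2-S9 are about equally far along. On average the two forming bonds stand at 39% of their change in bond order at the transition state. The old bonds at that same point show a C2-N8 bond order of 1.43, an S9-C6 bond order of 1.41 and an N8-O5 bond order of 1.16. That settles the opening question: the saddle point is early, and the path runs in one stage.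

Which partner gives up electrons on the way there? Partner A has given up 0.09 e of charge at the transition state, and partner B has taken up 0.09 e of charge at the transition state.

Energies now. Unless something else is named, an energy here is an electronic energy at PBE0-D3(BJ)/def2-TZVP on geometries from B3LYP-D3(BJ)/def2-SVP in the gas phase and a barrier is counted from the separated molecules. What does it cost to bend each partner into its saddle-point shape? The electronic distortion energy of partner A at B3LYP-D3(BJ)/def2-SVP in the gas phase, 14.2 kcal/mol, is larger than that of partner B, 9.5 kcal/mol. Set against that cost is an electronic interaction energy of -27.9 kcal/mol between the two distorted partners at the transition state at B3LYP-D3(BJ)/def2-SVP in the gas phase.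

How high is the step itself? The calculation gives a barrier of -0.5 kcal/mol in electronic energy above the separated molecules at PBE0-D3(BJ)/def2-TZVP//B3LYP-D3(BJ)/def2-SVP in the gas phase. The second way of counting yields a barrier of 4.8 kcal/mol in electronic energy above the complex of the two partners at PBE0-D3(BJ)/def2-TZVP//B3LYP-D3(BJ)/def2-SVP in the gas phase. The minus sign means that the saddle point lies below the separated molecules, which first bind to a complex 5.3 kcal/mol below them.

And where does the step end? The path closes with a -29.3 kcal/mol reaction energy in electronic energy between the separate, relaxed molecules of the two sides at PBE0-D3(BJ)/def2-TZVP//B3LYP-D3(BJ)/def2-SVP in the gas phase.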